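Let us take this case slowly, and begin with what the forecaster could see. It had the drawn structures, the list of bonds that change, and the method to be used. It had no number from the calculation. You are in the same position for the next few minutes.

Here is the reactant: `C=[CH:6][NH:3][CH2:2][O:7][CH3:1]`. On the other side stand three molecules, `[CH2:2]=[NH:3]`, `[CH2:1]=[O:7]` and `C=[CH2:6]`. What has to change between these two pictures? C1-H1 breaks and C6-H1 forms, so the hydrogen of the methoxy carbon is found on the vinyl carbon next to nitrogen. C2-O7 breaks, and N3-C6 breaks. C1-O7 rises to a double bond, and C2-N3 rises to a double bond as well. Count the reacting atoms, C1, O7, C2, N3, C6 and H1, and you find a ring of six.

How did the forecaster go on from there? The forecaster pictured one motion around that ring, needing no intermediate. It reasoned that the hydrogen comes from an unactivated carbon (a mistake, since C1 is α to the ether oxygen) and that three sigma bonds would have to stretch at once, so it expected the barrier to be high. It thought that the two new double bonds to oxygen and nitrogen would take something off that height. The forecaster assumed that the two sides are close in electronic energy, so the transition state should be central. For the heavy atoms, it expected both breaking bonds to be stretched but not severed. It guessed that N3-C6 would be the longer of the two.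

Now to the calculated saddle point. What do the four distances look like? The geometry shows C6-H1 at 1.23 Å and C1-H1 at 1.71 Å and C2-O7 at 2.24 Å and N3-C6 at 1.51 Å at the transition state. Look at the hydrogen between its two carbons: C6-H1 at the transition state, 1.23 Å, is shorter than C1-H1, 1.71 Å.

Distances are one measure, and bond orders are another. A word on terms: by bond order is meant the Wiberg bond order in the IAO basis, by charge the IAO charge, at B3LYP-D3(BJ)/def2-SVP on the data set's geometries. Among the heavy atoms of the ring, the bond order of C2-O7 at the transition state, 0.21, is smaller than that of N3-C6, 0.87. How far has each come? On the carbon-oxygen bond, C2-O7 stands at 78% of its change in bond order at the transition state, and on the carbon-nitrogen bond, N3-C6 stands at 25% of its change in bond order. Set side by side, at the transition state, N3-C6 is less advanced than C2-O7. The hydrogen's old bond can be put next to the carbon-oxygen bond: at the transition state, C2-O7 and C1-H1 are about equally far along. For the new bond to hydrogen, C6-H1 stands at 67% of its change in bond order at the transition state. The two bonds that become double bonds show a bond order of 1.60 for C1-O7 and a bond order of 1.55 for C2-N3. Over the ring, on average the four forming and breaking bonds stand at 61% of their change in bond order, and the calculation gives a synchronicity of 0.80 at the transition state.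

Where does the charge sit in this picture? The calculation puts a charge of -0.45 e on O7 at the transition state and a charge of 0.10 e on H1.

Then the energies, and you need the convention before any of them: energies are given in electronic energy at B3LYP-D3/TZVP in the gas phase, unless something else is named, and a barrier is counted from the reactant as the data set optimised it on its own. The saddle point and the energies, at B3LYP-D3/TZVP, come from the RGD1 data set, which assigned the saddle point to this reaction with a trained classifier and reports no path followed from it at a DFT level; ours, on the data set's geometries, are the bond orders and charges, at B3LYP-D3(BJ)/def2-SVP. How high is the climb? The calculation gives an 80.4 kcal/mol barrier in electronic energy at B3LYP-D3/TZVP in the gas phase (above the reactant as the data set optimised it on its own). How do the two sides stand to each other? The calculation gives a 34.6 kcal/mol reaction energy in electronic energy at B3LYP-D3/TZVP in the gas phase (between the molecules of the two sides, each as the data set optimised it on its own). At this level, the calculation puts the products further uphill than the forecaster assumed in taking the two sides to be close in energy. For the back reaction, three molecules into one, it gives a reverse barrier in electronic energy at B3LYP-D3/TZVP in the gas phase (above the separate products, each as the data set optimised it on its own) that comes to 45.8 kcal/mol.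

That leaves the verdicts, item by item. On the barrier: the blind forecast of 48.0 kcal/mol for the barrier in electronic energy at B3LYP-D3/TZVP in the gas phase (above the reactant as the data set optimised it on its own) was 32.4 kcal/mol too low. On the position of the saddle point: the blind forecast that the transition state would be central does not hold: this is a late transition state. On the carbon-oxygen distance: the blind forecast of 1.95 Å for C2-O7 at the transition state was 0.29 Å too short. On the carbon-nitrogen distance: the forecast of 2.00 Å for N3-C6 was 0.49 Å too long.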